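`C[O:9][C:6](C)(C)[CH2:7][CH2:2]N`

The ring in which the bonds change has four atoms: C6, C2, C7 and O9, in that order around it. Every side of that ring is a bond in change: C6-O9 and C7-C2 break, C6-C2 and C7-O9 form. The reaction as drawn: `C[O:9][C:6](C)(C)[CH2:7][CH2:2]N>>C[O:9][CH2:7][C:6](C)(C)[CH2:2]N`.

Reading the left side: C6 carries two methyl groups and O9, O9 carries a third methyl group, and C7 and C2 are the two methylene carbons of the chain that runs from C6 to the amino group on C2. Reading the right side: C6 still carries its two methyl groups, O9 now sits on C7, and C2, with its amino group, sits on C6. C6 and C7 are bonded on both sides. So the methoxy group and the aminomethyl group trade places across that link: each ends up on the carbon that the other one left.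

To settle below: the height of the saddle point, its place on the path, and the sequence of the four bonds. Conventions for these notes: what follows is electronic energy at B3LYP-D3(BJ)/def2-SVP in the gas phase wherever nothing else is named, with each barrier counted from the minimum at the reactant end of the path. Also, by bond order is meant the Wiberg bond order in the IAO basis, by charge the IAO charge.

The bonds to watch on the climb are C7-C2 and C6-O9, the two that break. In the calculation, at 24% of the stretch of the path in which the bonds change the electronic energy at B3LYP-D3(BJ)/def2-SVP in the gas phase is 64.0 kcal/mol above the minimum at the reactant end of the path, with C6-C2 at 2.43 Å (bond order 0.04), C7-O9 at 2.37 Å (0.02), C7-C2 at 1.79 Å (0.82), C6-O9 at 2.13 Å (0.55).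

Where does the transition state lie? The transition state comes at 50% of the stretch of the path in which the bonds change. The four forming and breaking bonds have made 48% of their change in bond order at the transition state, on average: by that measure (under 40% early, over 60% late) it is central; where it lies on the way, in per cent of the stretch, is another measure.

Now for the height. The climb to the saddle point comes out as a 92.4 kcal/mol barrier in electronic energy above the minimum at the reactant end of the path at B3LYP-D3(BJ)/def2-SVP in the gas phase. Beside it stands a 99.6 kcal/mol barrier in electronic energy above the minimum at the reactant end of the path at ωB97M-V/def2-TZVP//B3LYP-D3(BJ)/def2-SVP in the gas phase.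

On the shape of the profile, the path runs in one stage. And do the four bonds change together or one after the other? Along the path C6-O9 changes before C7-O9, and along the path C7-C2 changes before C7-O9. Of the bonds at C6, along the path C6-O9 changes before C6-C2. Placed on the stretch, C6-O9 is half changed at 31% of the stretch of the path in which the bonds change, and C7-C2 is half changed at 44% of that stretch. The same scale for the other two: C6-C2 is half changed at 64% of that stretch, and C7-O9 is half changed at 64% of that stretch.

Which of the two new bonds has come further at the transition state? At the transition state, C6-C2 and C7-O9 are about equally far along. And at C7, which has come further there, C7-C2 or C7-O9? C7-C2 is further along than C7-O9 at the transition state. At O9, which one, C6-O9 or C7-O9? C6-O9 is further along than C7-O9 at the transition state.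

On the other side of the saddle point, the atoms to look at are O9 and C2. Here the calculation has this: at 96% of the stretch of the path in which the bonds change the electronic energy at B3LYP-D3(BJ)/def2-SVP in the gas phase is 27.6 kcal/mol above the minimum at the reactant end of the path, with C6-C2 at 1.90 Å (bond order 0.83), C7-O9 at 1.55 Å (0.89), C7-C2 at 2.52 Å (0.02), C6-O9 at 2.47 Å (0.02). At 96% of that stretch the path is not yet at its end: the energy there lies 29.4 kcal/mol above the minimum at the product end of the path. The step has a reaction energy in electronic energy between the minima at the two ends of the path at B3LYP-D3(BJ)/def2-SVP in the gas phase that comes to -1.8 kcal/mol.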